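`Clc1ccc([C:6]#[N+:2][S-:9])cc1.CCO[C:8]#[CH:7]`

The question: for the step below, how high is the barrier at each of three levels of theory when all of them use the same optimised structures, and what shift separates each single-point level from the level of the geometry?

C6 carries a phenyl ring with a chlorine at its para position. C6 is drawn with a triple bond to N2, which bears the formal positive charge and is bonded to S9, the atom with the formal negative charge. In the alkyne, C8 carries the ethoxy group through its oxygen and C7 carries a hydrogen. The reaction as drawn is `Clc1ccc([C:6]#[N+:2][S-:9])cc1.CCO[C:8]#[CH:7]>>CCO[c:8]1[s:9][n:2][c:6](-c2ccc(Cl)cc2)[cH:7]1`. Two bonds form: C6-C7 forms between the aryl-bearing carbon and the hydrogen-bearing alkyne carbon, and S9-C8 forms between sulfur and the carbon with the ethoxy group. C6-N2 and C7-C8, drawn as triple bonds on the left, are ring bonds on the right. The product has a five-membered ring with sulfur and nitrogen bonded to each other, the chlorophenyl group on one ring carbon and the ethoxy group on another. As drawn, from left to right, this step is a 1,3-dipolar cycloaddition of a nitrile sulfide to an alkyne.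

The saddle point and the minima on both sides were optimised at B3LYP-D3(BJ)/def2-SVP in the gas phase. Every other level is a single point on those geometries. How high is the barrier at the level of the geometry? What do the two single points give for this saddle point? What energy separates the two sides of the reaction at each level?

Energies are given in electronic energy at B3LYP-D3(BJ)/def2-SVP in the gas phase, unless something else is named, and a barrier is counted from the separated molecules. The step has a barrier of 3.2 kcal/mol in electronic energy above the separated molecules at B3LYP-D3(BJ)/def2-SVP in the gas phase. The first single point brings a barrier of 7.6 kcal/mol in electronic energy above the separated molecules at M06-2X/6-31G(d)//B3LYP-D3(BJ)/def2-SVP in the gas phase. The second single point brings a barrier of 11.3 kcal/mol in electronic energy above the separated molecules at M06-2X/def2-TZVP//B3LYP-D3(BJ)/def2-SVP in the gas phase.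

Now the two sides of the reaction. The calculation arrives at a reaction energy in electronic energy between the separate, relaxed molecules of the two sides at B3LYP-D3(BJ)/def2-SVP in the gas phase that comes to -86.8 kcal/mol. The first single point brings a reaction energy in electronic energy between the separate, relaxed molecules of the two sides at M06-2X/6-31G(d)//B3LYP-D3(BJ)/def2-SVP in the gas phase that comes to -89.5 kcal/mol. The second brings a reaction energy in electronic energy between the separate, relaxed molecules of the two sides at M06-2X/def2-TZVP//B3LYP-D3(BJ)/def2-SVP in the gas phase that comes to -86.4 kcal/mol.

What is the shift of each barrier against the level of the geometry? For the first single point, in electronic energy in the gas phase, the change from B3LYP-D3(BJ)/def2-SVP to M06-2X/6-31G(d)//B3LYP-D3(BJ)/def2-SVP raises the barrier, counted from the separated molecules, by 4.4 kcal/mol. For the second, in electronic energy in the gas phase, the change from B3LYP-D3(BJ)/def2-SVP to M06-2X/def2-TZVP//B3LYP-D3(BJ)/def2-SVP raises the barrier, counted from the separated molecules, by 8.1 kcal/mol.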